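Start with what the drawing of `N[C:7]([C:6](O)=[N+:3]=[CH-:5])=[CH2:9]` tells. C7 carries an amino group and a terminal methylene carbon, C9, joined to it by a double bond. Next to C7 sits C6, which carries a hydroxyl group and is drawn with a double bond to N3. N3 bears the formal positive charge and is doubly bonded to C5, a carbon with one hydrogen and the formal negative charge. The chain C9, C7, C6, N3, C5 therefore has its two ends free, and both ends are carbons.

In the product `N[C:7]1=[C:6](O)[N:3]=[CH:5][CH2:9]1` those ends are joined. C9-C5 forms, and that is the only new bond. Along the chain the drawn bonds move over by one place: C9-C7 drops to a single bond, C6-C7 rises to a double bond, and C6-N3 drops to a single bond. The formal charges on N3 and C5 are gone in the product. At the saddle point the reacting atoms form a ring of five atoms.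

No atom leaves and no hydrogen moves, so the questions are plain ones. How high is the climb to bring C9 and C5 within bonding reach? How does the product stand in energy against the open chain? And how much does the barrier move when a different level is applied to the same set of optimised structures?

A word on conventions: what follows is electronic energy at B3LYP-D3(BJ)/def2-SVP in the gas phase wherever nothing else is named, with each barrier counted from the minimum at the reactant end of the path. For the ring closure the calculation gives an 8.4 kcal/mol barrier in electronic energy above the minimum at the reactant end of the path at B3LYP-D3(BJ)/def2-SVP in the gas phase. For the overall change it gives a reaction energy of -44.8 kcal/mol in electronic energy between the minima at the two ends of the path at B3LYP-D3(BJ)/def2-SVP in the gas phase.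

Now the same functional, taken as a single point. The calculation gives a 9.1 kcal/mol barrier in electronic energy above the minimum at the reactant end of the path at B3LYP/def2-SVP//B3LYP-D3(BJ)/def2-SVP in the gas phase. Alongside it stands a reaction energy of -44.5 kcal/mol in electronic energy between the minima at the two ends of the path at B3LYP/def2-SVP//B3LYP-D3(BJ)/def2-SVP in the gas phase. As for the difference, going from B3LYP-D3(BJ)/def2-SVP to B3LYP/def2-SVP//B3LYP-D3(BJ)/def2-SVP, in electronic energy in the gas phase, moves the barrier, counted from the minimum at the reactant end of the path, by 0.8 kcal/mol, which counts as about the same.

Then the other functional with its own basis set. Here the calculation gives a 7.4 kcal/mol barrier in electronic energy above the minimum at the reactant end of the path at ωB97M-V/def2-TZVP//B3LYP-D3(BJ)/def2-SVP in the gas phase. With it comes a reaction energy of -51.2 kcal/mol in electronic energy between the minima at the two ends of the path at ωB97M-V/def2-TZVP//B3LYP-D3(BJ)/def2-SVP in the gas phase. For the barrier, going from B3LYP-D3(BJ)/def2-SVP to ωB97M-V/def2-TZVP//B3LYP-D3(BJ)/def2-SVP, in electronic energy in the gas phase, moves the barrier, counted from the minimum at the reactant end of the path, by 0.9 kcal/mol, which counts as about the same.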